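Which number should I quote as the barrier of this step?

Let us begin with the drawing, before any energy. The step as drawn is `CC[C:1]#[N+:5][CH2-:2].CC[C:9]#[CH:3]>>CC[C:1]1=[N:5][CH2:2][CH:3]=[C:9]1CC`. C1 carries an ethyl group and is joined to N5, which bears the formal positive charge. Next to N5 stands C2, a methylene end with the formal negative charge. In the other molecule, C9 carries the second ethyl group and C3 carries one hydrogen. The bonds C1-C9 and C2-C3 form. The product is drawn with a five-membered ring that holds one nitrogen.

As drawn, from left to right, this step is a 1,3-dipolar cycloaddition of a nitrile ylide to an alkyne.

From these structures alone, the forecaster reasoned that C2 would sit very high in energy. The forecaster thought that the ethyl group on C1 would be too weak a donor to dampen this. The forecaster expected the alkyne to be a small and accessible partner. It reasoned that the two new bonds would develop fairly evenly. The forecaster argued that two strong sigma bonds should replace two pi bonds. It expected the product to carry no residual charge separation and the ring closure to release energy. The forecaster guessed one figure for the barrier and one for the reaction energy.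

Fix the convention first: unless something else is named, barriers are counted from the separated molecules and given in electronic energy, in the gas phase, at ωB97M-V/def2-TZVP//B3LYP-D3(BJ)/def2-SVP. In the calculation the step has an 8.5 kcal/mol barrier at ωB97M-V/def2-TZVP//B3LYP-D3(BJ)/def2-SVP in the gas phase, in electronic energy, above the separated molecules. As for the height of the saddle point, the blind forecast of 8.0 kcal/mol for the barrier in electronic energy above the separated molecules at ωB97M-V/def2-TZVP//B3LYP-D3(BJ)/def2-SVP in the gas phase turned out 0.5 kcal/mol too low, which counts as a hit.

That is one number, and you can now walk through the kinds of energy from the same saddle point. With zero-point energy the climb stands at a 9.2 kcal/mol barrier at ωB97M-V/def2-TZVP//B3LYP-D3(BJ)/def2-SVP in the gas phase, in electronic energy with zero-point energy, above the separated molecules. Enthalpy gives a 9.0 kcal/mol barrier at ωB97M-V/def2-TZVP//B3LYP-D3(BJ)/def2-SVP in the gas phase, in enthalpy, above the separated molecules. Free energy comes next, with a 20.6 kcal/mol barrier at ωB97M-V/def2-TZVP//B3LYP-D3(BJ)/def2-SVP in the gas phase, in free energy (harmonic, 1 atm), above the separated molecules. A different treatment of the low modes yields a 21.4 kcal/mol barrier at ωB97M-V/def2-TZVP//B3LYP-D3(BJ)/def2-SVP in the gas phase, in free energy (low modes after Grimme, 1 atm), above the separated molecules.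

A standard state says at which pressure or concentration each species is counted, and for dissolved molecules it is a molar concentration in place of a gas pressure. With that standard state, the harmonic treatment gives an 18.7 kcal/mol barrier at ωB97M-V/def2-TZVP//B3LYP-D3(BJ)/def2-SVP in the gas phase, in free energy (harmonic, 1 M), above the separated molecules. The low-mode treatment then gives a 19.5 kcal/mol barrier at ωB97M-V/def2-TZVP//B3LYP-D3(BJ)/def2-SVP in the gas phase, in free energy (low modes after Grimme, 1 M), above the separated molecules.

Now hold the geometries still and vary only the method. With the saddle point and the minima on both sides kept as optimised at B3LYP-D3(BJ)/def2-SVP, the barrier in electronic energy above the separated molecules in the gas phase comes to 6.1 kcal/mol at B3LYP-D3(BJ)/def2-SVP, 10.0 kcal/mol at B3LYP/6-31G(d), 9.1 kcal/mol at M06-2X/def2-TZVP and 8.5 kcal/mol at ωB97M-V/def2-TZVP. For the first comparison, going from B3LYP-D3(BJ)/def2-SVP to B3LYP/6-31G(d)//B3LYP-D3(BJ)/def2-SVP, in electronic energy in the gas phase, raises the barrier, counted from the separated molecules, by 3.9 kcal/mol. For the second, going from B3LYP-D3(BJ)/def2-SVP to M06-2X/def2-TZVP//B3LYP-D3(BJ)/def2-SVP, in electronic energy in the gas phase, raises the barrier, counted from the separated molecules, by 3.0 kcal/mol.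

Last comes the place where the step leads. The separated sides differ by a reaction energy of -96.4 kcal/mol at ωB97M-V/def2-TZVP//B3LYP-D3(BJ)/def2-SVP in the gas phase, in electronic energy, between the separate, relaxed molecules of the two sides. The blind forecast of -70.0 kcal/mol for the reaction energy in electronic energy between the separate, relaxed molecules of the two sides at ωB97M-V/def2-TZVP//B3LYP-D3(BJ)/def2-SVP in the gas phase turned out 26.4 kcal/mol too high. The path itself has a reaction energy of -91.8 kcal/mol at ωB97M-V/def2-TZVP//B3LYP-D3(BJ)/def2-SVP in the gas phase, in electronic energy, between the minima at the two ends of the path. The geometry's own method has a reaction energy of -87.5 kcal/mol at B3LYP-D3(BJ)/def2-SVP in the gas phase, in electronic energy, between the minima at the two ends of the path.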